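`FC(F)(F)[C:3]#[N+:5][S-:1].COC[C:7](c1ncco1)=[O:6]>>COC[C@:7]1(c2ncco2)[S:1][N:5]=[C:3](C(F)(F)F)[O:6]1`

`[CH:3]#[N+:5][S-:1].COC[C:7](c1ncco1)=[O:6]>>COC[C@:7]1(c2ncco2)[S:1][N:5]=[CH:3][O:6]1`

Read from left to right, both reactions drawn here are of one class: each is a 1,3-dipolar cycloaddition of a nitrile sulfide to a carbonyl group.

Both reactions use the same ketone and a nitrile sulfide. In the ketone, the carbonyl carbon C7 is double-bonded to O6 and carries a methoxymethyl group on one side and an oxazole ring on the other; the ring is attached through its carbon between nitrogen and oxygen. The nitrile sulfide is a chain of three atoms, C3, N5 and S1, drawn with a triple bond from C3 to N5, a positive charge on N5 and a negative charge on S1. The bond changes are the same in the trifluoromethyl member and the hydrogen member. C3-O6 forms and S1-C7 forms, so the two ends of the chain are tied onto the two atoms of the carbonyl group. O6-C7 drops to a single bond, and C3-N5 goes from triple as drawn to double. The one change between the members is the group on C3, an atom that takes on a new bond: the trifluoromethyl member carries a trifluoromethyl group there, the hydrogen member a hydrogen atom. Each product is a neutral five-membered ring made of C7, S1, N5, C3 and O6. In it, C7 is a stereocentre bearing S1, O6, the methoxymethyl group and the oxazole ring.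

The barriers are given in electronic energy, in the gas phase; both levels use one set of geometries, optimised at B3LYP-D3(BJ)/def2-SVP; for either member a barrier is the height above the separated molecules; which barrier is the lower is said only for gaps over 1.0 kcal/mol.

For the trifluoromethyl member the barrier at M06-2X/def2-TZVP is 7.0 kcal/mol, for the hydrogen member it is 8.5 kcal/mol: the trifluoromethyl member has the lower barrier, by 1.5 kcal/mol.

The barriers at ωB97M-V/def2-TZVP are 4.6 kcal/mol for the trifluoromethyl member and 6.5 kcal/mol for the hydrogen member, a gap of 1.9 kcal/mol with the trifluoromethyl member as the lower.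

From M06-2X/def2-TZVP to ωB97M-V/def2-TZVP the trifluoromethyl member's barrier moves by -2.4 kcal/mol and the hydrogen member's by -2.0 kcal/mol; taken as the hydrogen member's barrier less the trifluoromethyl member's, the gap is +1.5 kcal/mol at M06-2X/def2-TZVP and +1.9 kcal/mol at ωB97M-V/def2-TZVP, a move of 0.4 kcal/mol.

Over 31 counted pairs, made of 31 reactions of this class, the median size of a barrier's move is 1.9 kcal/mol, that of a gap's move 0.4 kcal/mol; 0.6 kcal/mol or less is the move of eight gaps in ten; the order that is called at M06-2X/def2-TZVP, in 25 pairs, stands at ωB97M-V/def2-TZVP in 25, is turned round in none and is too close to call in none; this pair is among those counted.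

With a further pair of the class in view, the gap at ωB97M-V/def2-TZVP is estimated as the gap at M06-2X/def2-TZVP, plus or minus 0.6 kcal/mol in eight cases of ten; against a gap's 0.4 kcal/mol, a barrier's own median move is 1.9 kcal/mol: twice as much or more; how true either level is lies outside these numbers.

With 0.4 kcal/mol, the move of this pair's gap lies within the allowance of 0.6 kcal/mol; the order of the two holds, with the trifluoromethyl member the lower at M06-2X/def2-TZVP as at ωB97M-V/def2-TZVP.

How often such an estimate holds was counted on some computed cases of the class; for further cases it may hold less often.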